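The bonds to settle in `O=c1c(OC[CH:3]=[CH2:7])[c:9]ccn1[C@@H]1O[C@@H]([C@H]([C@@H]1O)O)CO>>C([C@@H]1[C@@H](O)[C@H](O)[C@@H](O1)n1cc[c:9]2[C@H:3]([CH2:7])COc2c1=O)O` are C3-C9 and C7-C3. C3-C9 is the new bond, and C7-C3 becomes a single bond. The change drawn is a closure of a five-membered ring by an aryl radical at an allyl group.

Now the neighbours of those atoms. The reactant has a six-membered ring holding a nitrogen and a carbonyl group, and that nitrogen carries a sugar ring. C9 is a carbon of the nitrogen-bearing ring and bears the open valence. The carbon beside it carries the oxygen of the allyl group. Through one methylene group that oxygen reaches C3, and C7 is the methylene end of the double bond. The oxygen, the methylene group and C3 become part of the new ring, along with C9 and the carbon beside it. In the product the open valence stands on C7, and C7 hangs off that new ring at C3.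

Three things are open. How close are C3 and C9 at the transition state? What has happened to the length of C7-C3 there? And how high is the climb?

At the transition state the calculation yields C3-C9 of length 2.32 Å at the saddle next to a C7-C3 distance of 1.34 Å in the transition state. The double bond as drawn in the reactant shows C7-C3 measuring 1.32 Å at the reactant end of the path. The product has C3-C9 of length 1.52 Å at the end of the path and a C7-C3 distance of 1.49 Å at the path's product end.

Now the energies. For these, gas-phase electronic energy is meant, counted from the starting minimum. The origin of the energies and structures is OrbMol v2, which is a neural network potential. The climb comes out as a 4.3 kcal/mol barrier. Where does the step finish? The calculation gives a -31.9 kcal/mol reaction energy between the path's two minima. One initial conformer stands behind the barrier. The potential imitates ωB97M-V in def2-TZVPD.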